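In the ring `c1[cH:7][n:1][n:8][cH:5]n1`, C5 carries one hydrogen and stands between N8 and the unlabelled ring nitrogen. C7 also carries one hydrogen, and its neighbours are N1 and an unlabelled ring carbon that bears a hydrogen of its own. N1 and N8 are bonded to each other and link C5 to C7 along one side of the ring. The ring has six members, three nitrogens and three carbons. In `[CH:9]#[C:4]Cc1ccccc1OC`, the terminal alkyne carbon C9 carries one hydrogen and C4 carries a methylene group. That methylene is bonded to a benzene ring with a methoxy group on the neighbouring ring carbon.

The step as drawn: `c1n[cH:5][n:8][n:1][cH:7]1.COc1ccccc1C[C:4]#[CH:9]>>COc1ccccc1C[c:4]1[cH:5]nc[cH:7][cH:9]1.[N:1]#[N:8]`.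

As drawn, from left to right, this step is a Diels-Alder reaction of a triazine or pyridazine with an alkyne in which dinitrogen leaves in the same kinetic step. From the saddle point the path followed at this level leads down to the aromatic ring and dinitrogen and passes the bicyclic adduct's geometry without stopping at a minimum.

Two carbon-carbon bonds form, C7-C9 and C5-C4. Two ring bonds break, C7-N1 and N8-C5, and these breaks release N1 and N8 as `N#N`, with a triple bond between the two nitrogens. C9-C4, the triple bond of `[CH:9]#[C:4]Cc1ccccc1OC`, is a ring bond in `COc1ccccc1C[c:4]1[cH:9][cH:7]cn[cH:5]1`. New in `COc1ccccc1C[c:4]1[cH:9][cH:7]cn[cH:5]1` is a six-membered ring of five carbons and one nitrogen. C4 is the one carbon of that ring with a substituent, the methylene-linked methoxyphenyl group, and C5, C7 and C9 each bear a hydrogen. The ring nitrogen is bonded to C5.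

Electronic energies in the gas phase, barriers from the separated molecules; both levels on geometries from B3LYP-D3(BJ)/def2-SVP. +5.0 kcal/mol: by so much this step's barrier moves from B3LYP-D3(BJ)/def2-SVP, 16.5 kcal/mol, to ωB97M-V/def2-TZVP, 21.5 kcal/mol. In its class 296 steps are computed alike, median move +4.1 kcal/mol; the middle eight tenths reach from +3.0 kcal/mol to +6.4 kcal/mol: this step lies inside that span. An estimate for a next step of the class computed alike: its barrier at B3LYP-D3(BJ)/def2-SVP and the class's median on top, 2.3 kcal/mol either way, for the barrier at ωB97M-V/def2-TZVP; eight of ten or more of the counted steps bear that out. By themselves this step's two barriers differ by 5.0 kcal/mol; adding the median gives 20.6 kcal/mol and leaves 0.9 kcal/mol: within the allowance. The 296 steps counted include this step.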